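The question: for the step `O=[N+]([O-])c1ccc(/[N:7]=[CH:9]/[C:6](C(F)(F)F)=[N+:3]=[N-:1])cc1>>O=[N+]([O-])c1ccc(-[n:7]2[n:1][n:3][c:6](C(F)(F)F)[cH:9]2)cc1`, how high is the barrier at each of four levels of theory, all on the geometries of a single optimisation?

In the reactant `[N-:1]=[N+:3]=[C:6](/[CH:9]=[N:7]/c1ccc([N+](=O)[O-])cc1)C(F)(F)F`, C6 carries the trifluoromethyl group and is doubly bonded to N3, which is in turn doubly bonded to the terminal nitrogen N1. As drawn, N3 has a formal positive charge and N1 a formal negative charge. The neighbour of C6 on the other side is C9, which bears one hydrogen and is doubly bonded to N7. N7 carries a benzene ring with a nitro group opposite the point of attachment. The five atoms N7, C9, C6, N3 and N1 thus form an open chain, with N7 and N1 at its two ends. The trifluoromethyl group and the aryl ring stay in place from one side of the arrow to the other.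

As drawn, from left to right, this step is a ring closure of an alpha-diazoimine to a 1,2,3-triazole. The product `O=[N+]([O-])c1ccc(-[n:7]2[cH:9][c:6](C(F)(F)F)[n:3][n:1]2)cc1` holds a ring of five atoms, three of them nitrogen and two carbon. One bond is drawn as new: N7-N1 forms and closes that ring. In the drawn product, N7-C9 and C6-N3 each drop to a single bond, and C9-C6 gains double-bond character.

The saddle point and the minima on both sides were optimised at B3LYP-D3(BJ)/def2-SVP, and every other level here is a single point on those geometries. How high is the saddle point at the level of the geometries, what is the energy of the overall change, and what do the other levels give for each? Energies are given in electronic energy at B3LYP-D3(BJ)/def2-SVP in the gas phase and a barrier is counted from the minimum at the reactant end of the path, unless something else is named.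

For the level of the geometries, the calculation has a barrier of 6.3 kcal/mol above the minimum at the reactant end of the path, in electronic energy at B3LYP-D3(BJ)/def2-SVP in the gas phase. The overall change comes to a reaction energy of -17.7 kcal/mol between the minima at the two ends of the path, in electronic energy at B3LYP-D3(BJ)/def2-SVP in the gas phase.

The first single point to take is the one with the dispersion term removed. There the step has a barrier of 6.9 kcal/mol above the minimum at the reactant end of the path, in electronic energy at B3LYP/def2-SVP//B3LYP-D3(BJ)/def2-SVP in the gas phase. Its overall change comes out as a reaction energy of -16.9 kcal/mol between the minima at the two ends of the path, in electronic energy at B3LYP/def2-SVP//B3LYP-D3(BJ)/def2-SVP in the gas phase. At B3LYP-D3(BJ)/def2-SVP, in electronic energy, the D3(BJ) dispersion term moves the barrier, counted from the minimum at the reactant end of the path, by 0.6 kcal/mol: the two values count as about the same.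

The next level brings another functional and another basis set. On those geometries the step then has a barrier of 10.9 kcal/mol above the minimum at the reactant end of the path, in electronic energy at M06-2X/def2-TZVP//B3LYP-D3(BJ)/def2-SVP in the gas phase. The overall change stands at a reaction energy of -20.0 kcal/mol between the minima at the two ends of the path, in electronic energy at M06-2X/def2-TZVP//B3LYP-D3(BJ)/def2-SVP in the gas phase. In electronic energy in the gas phase, the change from B3LYP-D3(BJ)/def2-SVP to M06-2X/def2-TZVP//B3LYP-D3(BJ)/def2-SVP raises the barrier, counted from the minimum at the reactant end of the path, by 4.6 kcal/mol.

One further functional remains, on that same basis set. On the same geometries the step has a barrier of 9.2 kcal/mol above the minimum at the reactant end of the path, in electronic energy at ωB97X-D/def2-TZVP//B3LYP-D3(BJ)/def2-SVP in the gas phase. The overall change is a reaction energy of -21.3 kcal/mol between the minima at the two ends of the path, in electronic energy at ωB97X-D/def2-TZVP//B3LYP-D3(BJ)/def2-SVP in the gas phase. In electronic energy in the gas phase, the change from B3LYP-D3(BJ)/def2-SVP to ωB97X-D/def2-TZVP//B3LYP-D3(BJ)/def2-SVP raises the barrier, counted from the minimum at the reactant end of the path, by 2.9 kcal/mol.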